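The bonds to watch in `c1c(c(OC[CH:3]=[CH2:9])[c:2]cc1C)[C@@H](CCN1[C@H]([C@H]2[C@H](C2)C1)C)c1ccccc1>>c12c([C@@H](CCN3C[C@H]4C[C@H]4[C@@H]3C)c3ccccc3)cc(C)c[c:2]1[CH2:9][CH:3]CO2` are C9-C2 and C9-C3. C9-C2 forms, joining two carbons that share no bond in the reactant. C9-C3 falls to a single bond. No drawn bond breaks.

The drawing shows a six-membered ring closure by an aryl radical on an allyl group.

What sits on the reacting atoms? C2 is the ring carbon with the unpaired electron, and it bears no hydrogen. One neighbour of C2 is the ring carbon that carries the oxygen; the other is a ring carbon with a hydrogen. C9 is the terminal methylene of the allyl group. C3 bears one hydrogen and is joined through a methylene group to the oxygen. The carbon with the phenyl group and the amine chain stands on the other neighbour of the oxygen-bearing ring carbon. In the product, the unpaired electron is drawn on C3.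

How close are C9 and C2 at the saddle point, and how far has C9-C3 stretched there? The transition state has C9-C2 of length 2.33 Å at the saddle point and a C9-C3 distance of 1.34 Å in the transition state. Set beside it, the reactant shows C9-C3 measuring 1.32 Å at the reactant end. The product shows a C9-C3 distance of 1.49 Å at the path's product end and a C9-C2 distance of 1.51 Å at the product end of the path.

How high does the barrier lie? For the energies, the scale is gas-phase free energy (low modes treated after Grimme, at 298 K and 1 atm), from the minimum on the reactant side. OrbMol v2 (a neural network potential) produced geometries and energies. This step has a 6.5 kcal/mol barrier. The path was followed from one starting conformer.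

And how does the product stand against the reactant? The computation gives a reaction energy that comes to -38.3 kcal/mol between the minima at either end. The potential was fitted to ωB97M-V with def2-TZVPD.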